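`OC[C@@H](O)[C@@H](O)[C@@H]1OC(C(=O)O)=C[C@H:9]([N:6]2[CH2:5][CH2:4][CH2:7][C@H:1]([C:3](O)=[O:8])[CH2:2]2)[C@H]1NC(C)=O`

A: Beside the moving ring sit two groups: a carboxylic acid on C1, through C3, and on N6, through C9, an oxygen-containing ring that bears an acetamide on the next carbon along.

B: Here is the drawing. `OC[C@@H](O)[C@@H](O)[C@@H]1OC(C(=O)O)=C[C@H:9]([N:6]2[CH2:5][CH2:4][CH2:7][C@H:1]([C:3](O)=[O:8])[CH2:2]2)[C@H]1NC(C)=O` The moving part is the ring C5-C4-C7-C1-C2-N6.

A: What happens to it?

B: No bond forms or breaks: this is a piperidine ring moving out of its chair. From the chair the ring moves to a twist-boat.

A: Which chair does it leave?

B: The chair is the one in which C3 on C1 is axial and C9 on N6 is equatorial. The path starts from this chair, which need not be the lower one.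

A: Where do the numbers come from?

B: The energies and structures stem from a neural network potential named OrbMol v2.

A: The forecaster, shown only the drawing and the motion, began from the bare saturated amine ring, taking its usual crest and its usual twist-boat gap as the baseline. With C9 equatorial on N6, the forecaster placed the nitrogen lone pair axial on the same face as the acid on C1, and judged that the acid hydrogen could reach it across C2 in a strong gas-phase hydrogen bond that offset the cost of an axial group. On the way up, the forecaster reasoned, the crest would flatten the region around C1 and N6 and stretch that contact, adding a little to the barrier while relief of axial crowding took a little away. The forecaster thought the flexible twist-boat could carry C3 into a flagpole-like position and bring back most of the hydrogen bond. The ring on C9 was pictured staying pseudo-equatorial, with its acetamide-bearing neighbour adding a small penalty by resisting rotation about the bond to N6. The forecaster therefore settled on a barrier near the parent value and a twist-boat a little under the usual gap.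

B: The zero is the starting form, with gas-phase electronic energy. The path crosses a saddle point 12.4 kcal/mol above the start. The path started from a single starting conformer. For the barrier the forecast was 10.5 kcal/mol, 1.9 kcal/mol too low. The end lies 6.9 kcal/mol above the start. For the end minus the start the forecast came to 4.8 kcal/mol, 2.1 kcal/mol too low. That leaves 5.5 kcal/mol for the reverse step.

A: What does the ring do at the top?

B: The ring's puckering amplitude reads 0.60 Å at the top, against 0.59 Å in the chair and 0.78 Å in the twist-boat. The sum of the three bond angles at N6 moves from about 345° through 341° at the top to about 345°.

A: And the acid?

B: A turn about C1-C3 comes with the motion.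

A: What was the source trained on?

B: The potential approximates ωB97M-V with def2-TZVPD.

A: And beyond the twist-boat?

B: The opposite chair lies beyond this step and was not calculated.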